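The step `C[N:8]1[C:4](=[O:7])[C:5](=O)[C:9](Oc2ccccc2)=[C:1]1C(F)(F)F>>C/[N:8]=[C:1](\C(F)(F)F)[C:9](Oc1ccccc1)=[C:5]=O.[C-:4]#[O+:7]` asks for two bonds to be broken, N8-C4 and C4-C5, and for none to be made between atoms that were apart. The step drawn here, read from left to right, is a loss of carbon monoxide from a pyrrole-2,3-dione to an imidoylketene.

The neutral molecule on the left has a central ring of five atoms, one nitrogen and four carbons. N8 is bonded to C4 and C1 and carries a methyl group. C4 is a carbonyl carbon, double-bonded to O7 and single-bonded to C5. C5 is a second carbonyl carbon, and its other ring neighbour is C9. C9 carries a phenoxy group through its oxygen and is double-bonded to C1. C1 carries a trifluoromethyl group and is single-bonded to N8.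

The right side holds two neutral molecules. The larger one is an open chain that runs from N8 through C1 and C9 to C5 and ends in the oxygen on C5. In that chain N8-C1 rises to a double bond, which makes N8 an imine nitrogen and C1 an imine carbon. C9-C1 drops to a single bond. C5-C9 rises to a double bond, and C5 then stands between two double bonds, one to C9 and one to its oxygen. The smaller molecule consists of C4 and O7 alone. These two atoms are drawn with a triple bond between them, with a formal negative charge on C4 and a formal positive charge on O7.

All energies are electronic energies in the gas phase; a reaction energy is the difference between the separate, relaxed molecules of the two sides; both levels are run on one set of geometries, from B3LYP-D3(BJ)/def2-SVP. For this step the calculation gives a reaction energy of 40.9 kcal/mol at B3LYP/def2-SVP and of 44.3 kcal/mol at B3LYP-D3(BJ)/def2-SVP: the reaction energy shifts by +3.4 kcal/mol. Over 226 counted steps of this class, the same change of level shifts the reaction energy by +3.9 kcal/mol in the median, by +3.4 kcal/mol to +4.2 kcal/mol in eight of ten; this step, one of those counted, lies at the lower end of that span. With a further step of this class in hand, add 3.9 kcal/mol to the value at B3LYP/def2-SVP, and the result estimates its reaction energy at B3LYP-D3(BJ)/def2-SVP, give or take 0.5 kcal/mol, as far as that span reaches from the median; what the margin covers is the shift's spread among the counted steps, not the error of either level. Applied to this step, the rule turns 40.9 kcal/mol into 44.8 kcal/mol (plus 3.9 kcal/mol); the value computed at B3LYP-D3(BJ)/def2-SVP is 44.3 kcal/mol; 0.5 kcal/mol apart, inside the margin. This step's reaction energy is better taken from ωB97M-V/def2-TZVP, which on the same geometries gives +34.3 kcal/mol.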